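`COC(=O)c1ccc([S@@:7](=[O:5])[C@@H:8](C)[CH3:6])cc1`

On the sulfur S7 of the reactant sit the oxygen O5, an aryl ring and an isopropyl group, as the drawing shows: `COC(=O)c1ccc([S@@:7](=[O:5])[C@@H:8](C)[CH3:6])cc1>>COC(=O)c1ccc([S:7][OH:5])cc1.C[CH:8]=[CH2:6]`. As drawn, from left to right, this step is a sulfoxide syn elimination. The aryl ring is a benzene ring with two substituents in para relation: S7 on one ring carbon and a methyl ester group on the opposite one. The isopropyl group is joined to S7 through C8, which carries one hydrogen and two methyl groups; one of these methyl groups is C6, and H6 is one of its three hydrogens. S7 has three different substituents and is drawn with a defined configuration. O5 is bonded to S7 alone and bears no hydrogen. One bond forms, H6-O5. Two bonds break, H6-C6 and C8-S7. H6 passes from C6 to O5, and C8 leaves S7. C6-C8 rises to a double bond, and S7-O5 drops to a single bond. One product is the sulfenic acid `COC(=O)c1ccc([S:7][OH:5])cc1`, in which S7 has two neighbours, the ring carbon and O5, and O5 carries the former H6. The other is propene, `[CH2:6]=[CH:8]C`, in which C8 holds the remaining methyl group and one hydrogen, and C6 is the methylene end. The zero of every barrier is the reactant at its lowest located minimum; every structure stays as optimised in the gas phase; a solvent model changes the energy alone; every barrier here is an electronic energy at B3LYP-D3(BJ)/def2-SVP. For this step a barrier of 21.8 kcal/mol in the gas phase stands beside one of 23.6 kcal/mol in a conductor-like polarizable continuum model of acetonitrile; the shift with the change of medium is +1.8 kcal/mol. Among the steps counted for the class, 106 in all, a median shift of +2.0 kcal/mol is found, and a span of +0.8 kcal/mol to +3.0 kcal/mol for eight of ten; this step, itself counted, lies within that span. Where a further step of this class comes in, add 2.0 kcal/mol to the value in the gas phase, and the result estimates that step's barrier in the conductor-like model of acetonitrile; the margin on that is 1.2 kcal/mol, the farthest that the span runs from its median; no error of a continuum model is in that margin, only the spread of the shift; the margin of this class is larger than half of its median shift (1.2 kcal/mol against 2.0 kcal/mol): in eight of ten counted steps the barrier shifts the same way, by +0.8 kcal/mol at one end and +3.0 kcal/mol at the other. For the step at hand, 21.8 kcal/mol plus 2.0 kcal/mol gives 23.8 kcal/mol, and the calculation in the conductor-like model of acetonitrile has 23.6 kcal/mol; the two lie 0.2 kcal/mol apart, inside the margin; without the 2.0 kcal/mol of the rule the gap is 1.8 kcal/mol. On the same geometries the more reliable ωB97M-V/def2-TZVP gives this step a gas-phase barrier of 34.3 kcal/mol.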